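Student: When `[CH:1]#[C:8]N` meets `[H]/[N:3]=[NH+:7]\[N-:2]O`, what happens to the bonds on the way to `NC1=CNNN1O`, and how high is the climb?

Tutor: Start with the ring of atoms in which the bonds change. It has five members: C1 and C8 from the alkyne, and N3, N7 and N2 from the chain of three nitrogen atoms. Written with labels, the reaction is `N[C:8]#[CH:1].[H]/[N:3]=[NH+:7]\[N-:2]O>>N[C:8]1=[CH:1][NH:3][NH:7][N:2]1O`. Let us place the groups. C8 carries the amino group and C1 carries a hydrogen. In the nitrogen chain, N2 bears the hydroxy group and a formal negative charge, the middle atom N7 bears a formal positive charge, and N3 is the other end, drawn with a double bond to N7.

Now read off what must happen. N2-C8 forms, and N3-C1 forms; these two new bonds close the ring. In the drawing, C8-C1 drops from a triple bond to a double bond, and N7-N3 drops to a single bond. The product is neutral at every atom, with the hydroxy group still on N2 and the amino group still on C8.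

That leaves the questions which the drawing cannot settle. Do the two new bonds change together or one after the other? Where on the path does the transition state lie? How high is the barrier?

Two conventions come before any number. On the energies: barriers are counted from the complex of the two partners; unless something else is named they are given in electronic energy, in the gas phase, at B3LYP-D3(BJ)/def2-SVP. On the bonds: the bond orders are of Wiberg's kind, in the IAO basis.

Let us walk the path from the reactant end, with our eyes on the two gaps between the partners, the one between N2 and C8 and the one between N3 and C1. At the start of the walk, 2% into the stretch of the path in which the bonds change, the electronic energy at B3LYP-D3(BJ)/def2-SVP in the gas phase stands at 8.4 kcal/mol above the complex of the two partners; N2-C8 is 2.52 Å long (bond order 0.06), N3-C1 is 2.65 Å long (0.05).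

Next, look for the top. The calculation finds that the transition state lies at 46% of the stretch of the path in which the bonds change. The height of that top is a barrier in electronic energy above the complex of the two partners at B3LYP-D3(BJ)/def2-SVP in the gas phase that comes to 20.9 kcal/mol. A second method, applied to the same geometries, gives a barrier in electronic energy above the complex of the two partners at ωB97M-V/def2-TZVP//B3LYP-D3(BJ)/def2-SVP in the gas phase that comes to 21.1 kcal/mol.

What do the two new bonds look like at that top, set against each other? In the computed structure, at the transition state, N3-C1 and N2-C8 are about equally far along.

Now go on to the product end and look at the same two gaps again, which by now are edges of the ring. There, 98% into the stretch of the path in which the bonds change, the electronic energy at B3LYP-D3(BJ)/def2-SVP in the gas phase stands at 22.0 kcal/mol below the complex of the two partners; N2-C8 is 1.54 Å long (bond order 0.96), N3-C1 is 1.56 Å long (0.95).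

Your question on the order of the two bonds remains, and it concerns the whole walk. Followed from one end to the other, along the path N3-C1 and N2-C8 change together.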